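I start with what is drawn. The dipole is `N#C[C:8]#[N+:9][O-:2]`, and its carbon C8 carries a cyano group. Next to C8 stands N9, then O2 with the formal negative charge. The partner is `O=C1[CH:7]=[CH:5]C(=O)C(Cl)=C1`, a six-membered ring with two carbonyl groups. C5 and C7 each bear a hydrogen, and each sits beside a carbonyl carbon. The chlorine stands on the other double bond of that ring.

Now the bonds. C8-C7 forms and O2-C5 forms. C7-C5 drops to a single bond. C8-N9 drops to a double bond. The reacting atoms make a ring of five at the transition state, and the product is `N#CC1=NO[C@@H]2C(=O)C(Cl)=CC(=O)[C@H]12`.

What would one expect for the height? The forecaster reasoned that the cyano group would make the dipole unusually reactive and cheaper to bend. It thought the carbonyl groups and the chlorine should make the alkene a willing partner. The forecaster judged that the chlorine-free bond would be easy to approach. It reasoned that two electron-poor partners would pair only moderately, so the barrier should stay above the lowest values of its kind. For the reaction energy, the forecaster argued that trading two pi bonds for two sigma bonds should release much energy. It thought the lost conjugation of the quinone would take part of that back.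

I fix my convention: unless something else is named, an energy here is an electronic energy at ωB97M-V/def2-TZVP on geometries from B3LYP-D3(BJ)/def2-SVP in the gas phase, and a barrier is counted from the separated molecules. For this saddle point I commit to a barrier in electronic energy above the separated molecules at ωB97M-V/def2-TZVP//B3LYP-D3(BJ)/def2-SVP in the gas phase that comes to 12.8 kcal/mol. The blind forecast of 11.0 kcal/mol for the barrier in electronic energy above the separated molecules at ωB97M-V/def2-TZVP//B3LYP-D3(BJ)/def2-SVP in the gas phase came out 1.8 kcal/mol too low, which counts as a hit. The two sides are separated by a reaction energy of -40.8 kcal/mol in electronic energy between the separate, relaxed molecules of the two sides at ωB97M-V/def2-TZVP//B3LYP-D3(BJ)/def2-SVP in the gas phase. On that energy, the blind forecast of -33.0 kcal/mol for the reaction energy in electronic energy between the separate, relaxed molecules of the two sides at ωB97M-V/def2-TZVP//B3LYP-D3(BJ)/def2-SVP in the gas phase came out 7.8 kcal/mol too high.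

Next, the starting point of the count. The other zero brings a barrier in electronic energy above the complex of the two partners at ωB97M-V/def2-TZVP//B3LYP-D3(BJ)/def2-SVP in the gas phase that comes to 16.4 kcal/mol. For the geometry's own method, counted from the complex of the two partners the barrier in electronic energy at B3LYP-D3(BJ)/def2-SVP in the gas phase is 5.1 kcal/mol higher than counted from the separated molecules. Keep basis-set superposition in mind: with a double-zeta basis, partners that sit close use each other's basis functions, so the complex and the saddle point both come out a few kcal/mol too low relative to the separated molecules.

Then the levels. I keep the geometries: with the saddle point and the minima on both sides kept as optimised at B3LYP-D3(BJ)/def2-SVP, the barrier in electronic energy above the separated molecules in the gas phase comes to 9.4 kcal/mol at B3LYP-D3(BJ)/def2-SVP, 15.3 kcal/mol at B3LYP/6-31G(d), 14.0 kcal/mol at ωB97X-D/6-311+G(d,p), 15.7 kcal/mol at ωB97X-D/def2-TZVP and 12.8 kcal/mol at ωB97M-V/def2-TZVP.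

The media come at the end. For acetonitrile, going from the gas phase to the SMD (solvation model based on density) continuum model of acetonitrile at B3LYP-D3(BJ)/def2-SVP, in electronic energy, moves the barrier, counted from the separated molecules, by 0.2 kcal/mol, which counts as about the same. For toluene, going from the gas phase to the SMD (solvation model based on density) continuum model of toluene at B3LYP-D3(BJ)/def2-SVP, in electronic energy, raises the barrier, counted from the separated molecules, by 1.5 kcal/mol.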